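`C[Se@:9](=[O:7])[C:1](C)(CC(F)(F)F)[CH3:5]`

Take the ring of five reacting atoms, Se9, O7, H5, C5 and C1, and keep your eye on it through this step: `C[Se@:9](=[O:7])[C:1](C)(CC(F)(F)F)[CH3:5]>>C[Se:9][OH:7].C[C:1](CC(F)(F)F)=[CH2:5]`. As drawn, from left to right, this step is a selenoxide syn elimination.

Now read the left side with me. Se9 carries a methyl group and O7, and it is bonded to C1. C1 has four neighbours: a methyl group, a methylene group bearing the trifluoromethyl group, Se9 and C5. C5 is a methyl carbon, and one of its hydrogens is H5. Walk round the ring: Se9 to O7, O7 to H5, H5 to C5, C5 to C1, and C1 back to Se9.

What must change? H5-O7 forms, H5-C5 breaks, and C1-Se9 breaks. C5-C1 rises to a double bond, and Se9-O7 drops to a single bond. Which atom takes H5? O7, which stays on Se9 on both sides of the arrow. Which bond joins the two halves on the left? C1-Se9, and that bond is lost. On the right you see `C[Se:9][OH:7]`, where O7 carries the former H5, and `[CH2:5]=[C:1](C)CC(F)(F)F`, with the new double bond between C1 and C5.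

Where the drawing stops, the calculation takes over. For the whole walk, unless the sentence names something else, read every energy as electronic energy at B3LYP-D3(BJ)/def2-SVP in the gas phase and every barrier as measured from the minimum at the reactant end of the path. For the bonds, by bond order is meant the Wiberg bond order in the IAO basis, by charge the IAO charge.

Where do H5-O7, H5-C5 and C1-Se9 stand near the start of the stretch? At 2% of the stretch of the path in which the bonds change, the electronic energy at B3LYP-D3(BJ)/def2-SVP in the gas phase is 4.1 kcal/mol above the minimum at the reactant end of the path, with H5-O7 at 1.98 Å (bond order 0.06), H5-C5 at 1.11 Å (0.89), C1-Se9 at 2.21 Å (0.71).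

Now to the saddle point. Where does the transition state lie? The transition state is reached at 50% of the stretch of the path in which the bonds change. The climb to it comes out as a 14.9 kcal/mol barrier at B3LYP-D3(BJ)/def2-SVP in the gas phase, in electronic energy, above the minimum at the reactant end of the path. Beside that stands a 23.1 kcal/mol barrier at ωB97M-V/def2-TZVP//B3LYP-D3(BJ)/def2-SVP in the gas phase, in electronic energy, above the minimum at the reactant end of the path.

Do H5-C5 and H5-O7 change as a pair, or one after the other? Along the path H5-C5 and H5-O7 change together. And how far has each of the three drawn bonds come at the saddle point? H5-O7, H5-C5 and C1-Se9 are about equally far along at the transition state.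

Where do the same three bonds stand once you are past the saddle point? At 74% of the stretch of the path in which the bonds change, the electronic energy at B3LYP-D3(BJ)/def2-SVP in the gas phase is 2.5 kcal/mol above the minimum at the reactant end of the path, with H5-O7 at 0.99 Å (bond order 0.76), H5-C5 at 1.78 Å (0.10), C1-Se9 at 2.72 Å (0.13). The point at 74% of that stretch is not the path's end: its energy stands 11.3 kcal/mol above the minimum at the product end of the path. For the step, the calculation gives a -8.8 kcal/mol reaction energy at B3LYP-D3(BJ)/def2-SVP in the gas phase, in electronic energy, between the minima at the two ends of the path.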